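`c1coc([C:9](CCC/[CH:5]=[CH:8]/[CH:1]=[CH2:4])=[CH2:7])n1`

Bonds to make: C4-C7 and C5-C9, in `c1coc([C:9](CCC/[CH:5]=[CH:8]/[CH:1]=[CH2:4])=[CH2:7])n1>>c1coc([C@@:9]23CCC[C@@H:5]2[CH:8]=[CH:1][CH2:4][CH2:7]3)n1`. In the reactant as drawn, C4-C1 and C8-C5 are double bonds with the single bond C1-C8 between them, and C7-C9 is a double bond too. Across the step C4-C1 drops to a single bond, C8-C5 drops to a single bond, C7-C9 drops to a single bond, and C1-C8 rises to a double bond.

As drawn, from left to right, this step is an intramolecular Diels-Alder reaction.

C9 carries the oxazole ring and the methylene end C7, and a chain of three methylene groups ties C9 to C5. So the diene C5, C8, C1, C4 and the pair C9, C7 belong to one molecule. The product as drawn has a six-membered carbon ring fused to a five-membered carbon ring, with the oxazole ring on a fusion carbon. In the product C9 has four carbon neighbours: C5, C7, a chain carbon and a carbon of the oxazole ring. C4 and C7 are now both ring methylene groups, and C1 and C8 hold the one double bond of the new ring. The chain of three methylene groups and the oxazole ring are drawn alike on both sides.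

Now the conventions. For the bonds, charges are IAO charges and bond orders are Wiberg bond orders in the IAO basis. For the energies, energies are given in electronic energy at B3LYP-D3(BJ)/def2-SVP in the gas phase, unless something else is named, and a barrier is counted from the minimum at the reactant end of the path.

How long are C4-C7 and C5-C9 at a point on the way to the transition state? 25% into the stretch of the path in which the bonds change, the electronic energy at B3LYP-D3(BJ)/def2-SVP in the gas phase stands at 15.4 kcal/mol above the minimum at the reactant end of the path; C4-C7 is 2.29 Å long (bond order 0.23), C5-C9 is 2.61 Å long (0.11).

Where does the transition state lie? The transition state comes at 39% of the stretch of the path in which the bonds change. Judged by how far the bond changes have come, the transition state is early. At the saddle point the ring fusion is cis.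

How high is the climb? The computed path has a barrier in electronic energy above the minimum at the reactant end of the path at B3LYP-D3(BJ)/def2-SVP in the gas phase that comes to 18.0 kcal/mol. Beside it stands a barrier in electronic energy above the minimum at the reactant end of the path at ωB97M-V/def2-TZVP//B3LYP-D3(BJ)/def2-SVP in the gas phase that comes to 24.0 kcal/mol.

The path has a single stage.

Now C4-C7 and C5-C9 once more, at a point beyond the saddle: 76% into the stretch of the path in which the bonds change, the electronic energy at B3LYP-D3(BJ)/def2-SVP in the gas phase stands at 3.5 kcal/mol below the minimum at the reactant end of the path; C4-C7 is 1.59 Å long (bond order 0.95), C5-C9 is 2.10 Å long (0.68).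

Note that at 76% of that stretch the path is not yet at its end: the energy there lies 28.7 kcal/mol above the minimum at the product end of the path. The calculation gives a reaction energy of -32.2 kcal/mol in electronic energy between the minima at the two ends of the path at B3LYP-D3(BJ)/def2-SVP in the gas phase.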